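Two six-membered rings stand side by side: `O=[S@@:5]1[CH2:1][CH:7]=[CH:9][C@H:4](c2ncco2)[O:6]1` and `O=[N+]([O-])c1cccc([C@H:4]2[CH:9]=[CH:7][CH2:1][S@@:5](=O)[O:6]2)c1`. Each ring runs S5, C1, C7, C9, C4, O6 and back to S5, with a double bond between C7 and C9 and an exocyclic oxygen on S5. C4 carries the one group that varies, oxazol-2-yl in one member and 3-nitrophenyl in the other.

Which bonds go? The oxazol-2-yl member is drawn as `O=[S@@:5]1[CH2:1][CH:7]=[CH:9][C@H:4](c2ncco2)[O:6]1>>O=[S:5]=[O:6].c1coc(/[CH:4]=[CH:9]/[CH:7]=[CH2:1])n1`, and the 3-nitrophenyl member runs the same way. C1-S5 breaks and C4-O6 breaks, leaving sulfur dioxide and a conjugated diene. The varied group sits directly on an atom of a breaking bond.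

What should that group do? The forecaster reasoned that C4 would take on partial positive and radical-like character as the carbon-oxygen bond stretches. It reasoned that a group conjugating with the emerging pi system would lower the barrier and that a purely inductive pull would raise it. The forecaster judged that the meta nitro group would act essentially by induction. The oxazol-2-yl ring was expected to conjugate readily with the new double bond. The forecaster concluded that the oxazol-2-yl member should have the lower barrier. The forecaster guessed a figure for the gap as well.

How high are the two barriers? What follows is electronic energy at ωB97M-V/def2-TZVP on geometries from B3LYP-D3(BJ)/def2-SVP in the gas phase wherever nothing else is named, with each barrier counted from the reactant at its lowest located minimum. The blind forecast that the oxazol-2-yl member would have the lower barrier holds: the barrier in electronic energy above the reactant at its lowest located minimum at ωB97M-V/def2-TZVP//B3LYP-D3(BJ)/def2-SVP in the gas phase for the oxazol-2-yl member, 19.4 kcal/mol, is lower than that for the 3-nitrophenyl member, 20.7 kcal/mol. On the size of the gap, the blind forecast of 1.5 kcal/mol for the gap by which the oxazol-2-yl member would lie below the other, both barriers taken in electronic energy above the reactant at its lowest located minimum at ωB97M-V/def2-TZVP//B3LYP-D3(BJ)/def2-SVP in the gas phase, came out 0.2 kcal/mol too large, which counts as a hit. In the calculation, the barrier in electronic energy above the reactant at its lowest located minimum at ωB97M-V/def2-TZVP//B3LYP-D3(BJ)/def2-SVP in the gas phase of the oxazol-2-yl member lies 1.3 kcal/mol below that of the 3-nitrophenyl member.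

What do the two transition states look like? In both members the reacting atoms form a ring of six atoms, on an endo path. By bond order is meant the Wiberg bond order in the IAO basis, by charge the IAO charge, at B3LYP-D3(BJ)/def2-SVP. The bond on the changed carbon is C4-O6, and the other atoms of the breaking bonds come with it. The two members are about the same in the share of its change in bond order that C4-O6 has made, the charge on C1, the charge on O6 and the charge on S5, all at the transition state.

The other breaking bond is C1-S5. The share of its change in bond order that C1-S5 has made at the transition state of the oxazol-2-yl member, 41%, is smaller than that at the transition state of the 3-nitrophenyl member, 47%. Within the oxazol-2-yl member, at the transition state of the oxazol-2-yl member, C4-O6 is further along than C1-S5. Along the path as a whole, the transition state is central in both members.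

What sits on the changed carbon itself? The charge on C4 at the transition state of the oxazol-2-yl member, -0.01 e, is more negative than that at the transition state of the 3-nitrophenyl member, 0.02 e.

Where does the step end? Both members end in sulfur dioxide and a diene, and the reaction energy in electronic energy between the separate, relaxed molecules of the two sides at ωB97M-V/def2-TZVP//B3LYP-D3(BJ)/def2-SVP in the gas phase for the oxazol-2-yl member, 1.9 kcal/mol, is lower than that for the 3-nitrophenyl member, 5.5 kcal/mol.

What do the barriers look like with the method used for the geometries? The barrier in electronic energy above the reactant at its lowest located minimum at B3LYP-D3(BJ)/def2-SVP in the gas phase for the 3-nitrophenyl member, 17.2 kcal/mol, is higher than that for the oxazol-2-yl member, 14.5 kcal/mol.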